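`CC(C)C[S:2][O:9][CH2:1][C:8]#[CH:3]`

Five atoms make up the ring in which the bonds change: S2, O9, C1, C8 and C3, in the reaction drawn as `CC(C)C[S:2][O:9][CH2:1][C:8]#[CH:3]>>CC(C)C[S@:2]([CH:3]=[C:8]=[CH2:1])=[O:9]`. The starting molecule is an open chain. S2 holds an isobutyl group through its methylene carbon and is singly bonded to O9. O9 stands on C1, a methylene carbon, and C1 stands on C8. C8 is tied by a triple bond to C3, the end carbon of the chain, which carries one hydrogen. S2 reaches across the ring to this end carbon: C3-S2 forms, and C1-O9 breaks. In the product O9-S2 rises to a double bond, and S2 now bears O9, C3 and the isobutyl group. C3-C8 drops to a double bond and C8-C1 rises to a double bond, which leaves C8 with a double bond on each side. C3 now bears S2 and its one hydrogen, and C1 is a terminal methylene carbon.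

The numbers of 38 reactions of our own computing, each, as drawn, a [2,3]-sigmatropic rearrangement of a propargylic sulfenate to an allenyl sulfoxide, stand together on a card (a summary in numbers, counted over reactions of one class) of this reaction's class; these reactions all start from a prop-2-ynyl sulfenate whose sulfur stands on a CH2 group. Energies are electronic energies at ωB97M-V/def2-TZVP//B3LYP-D3(BJ)/def2-SVP in the gas phase; a barrier counts from the minimum at the reactant end of the path. 23.1 kcal/mol is the card's median barrier, and 22.3 kcal/mol to 24.0 kcal/mol holds eight of ten of its barriers. The card checks itself: one member is left out and estimated by the median of the rest, and so each in turn; the mean miss is 0.5 kcal/mol, and 100% of the members are met within two kcal/mol. For this reaction, left out of the count, the card says 23.2 kcal/mol. Computed, this reaction's barrier comes to 22.5 kcal/mol. The range of eight in ten of the card's barriers has this one inside it. The estimate came out 0.7 kcal/mol too high, a miss larger than the card's mean error of 0.5 kcal/mol. At the saddle point, for C3-S2 the card's middle eight tenths run from 2.27 Å to 2.37 Å, the card's estimate is 2.32 Å, the calculated length 2.28 Å; for C1-O9 the card's middle eight tenths run from 1.83 Å to 1.94 Å, the card's estimate is 1.87 Å, the calculated length 1.87 Å.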